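What exactly changes at each atom when this alkyne meets this borane?

Take the groups on the reacting atoms straight from the drawing: `CC(C)(c1ccco1)[C:8]#[CH:1].C[BH:4]C>>CC(C)(c1ccco1)[C:8](=[CH2:1])[B:4](C)C`. The step drawn here, read from left to right, is a hydroboration of an alkyne by a free monomeric borane, boron and hydrogen adding to one side over four centres. On the left, the alkyne `[CH:1]#[C:8]C(C)(C)c1ccco1` ends in C1, which carries one hydrogen. Its other triple-bond carbon, C8, is joined to a carbon bearing two methyl groups and a furan ring, attached through the ring carbon next to the ring oxygen. The borane `C[BH:4]C` is dimethylborane: B4 carries two methyl groups and H4. On the right stands one molecule, the alkenylborane `[CH2:1]=[C:8]([B:4](C)C)C(C)(C)c1ccco1`. C8-B4 is a new bond, and C1-H4 is a new bond. B4-H4 breaks, and H4 passes from boron to C1. C8-C1 is a triple bond in the alkyne and a double bond in the product. In the product, C1 is a methylene end, with its own hydrogen and the former H4. B4 has three carbon neighbours, its two methyl groups and C8. C8 carries no hydrogen on either side of the step.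

Electronic energies in the gas phase are used throughout; a reaction energy is the difference between the separate, relaxed molecules of the two sides; one set of geometries, optimised at B3LYP-D3(BJ)/def2-SVP, serves both levels. From B3LYP-D3(BJ)/def2-SVP to ωB97M-V/def2-TZVP this step's reaction energy goes from -51.7 kcal/mol to -48.3 kcal/mol: the reaction energy shifts by +3.4 kcal/mol. Over 104 counted steps of this class, the shift has a median of +3.6 kcal/mol, eight of ten from +2.8 kcal/mol to +4.4 kcal/mol; this step, one of those counted, lies inside that span. For a further step in this class, its reaction energy at B3LYP-D3(BJ)/def2-SVP plus 3.6 kcal/mol stands for the one at ωB97M-V/def2-TZVP; 0.8 kcal/mol is the margin, as far as that span reaches from the median; what the margin covers is the shift's spread among the counted steps, not the error of either level. For this step the rule yields -51.7 kcal/mol plus 3.6 kcal/mol, that is -48.1 kcal/mol; the calculation at ωB97M-V/def2-TZVP has -48.3 kcal/mol; the difference, 0.2 kcal/mol, is inside the margin.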